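Describe the step `C1CC[S:8]C1.C1CC[CH:7]([Br:4])C1>>C1CC[S+:8]([CH:7]2CCCC2)C1.[Br-:4]`: which bonds change, how high is the barrier, and where on the path does the transition state lie?

Each partner is a five-membered ring. In `C1CC[S:8]C1` the sulfur S8 is a ring atom with two ring carbons as its neighbours and no formal charge. In `[Br:4][CH:7]1CCCC1` the ring carbon C7 carries Br4 and one hydrogen, and two ring carbons stand next to it. On the right of the arrow, S8 has a positive formal charge and is bound to three carbons, while Br4 stands alone as `[Br-:4]`. S8-C7 forms, C7-Br4 breaks, and no other bond changes. As drawn, from left to right, this step is a bimolecular alkylation of a sulfide by an alkyl halide to a sulfonium salt.

The forecaster pictured S8 attacking C7 opposite Br4 in a single displacement. The path should therefore run in one stage through one transition state, with no intermediate. Neutral partners would have to build up charge on the way to ions, and that should cost energy even with the polar medium helping. The forecaster thought that the two ring carbons beside C7 would raise the barrier somewhat. Because ions would form from neutral species, the transition state should look like the products and be late. The forecaster assumed that the leaving-group bond would loosen ahead of the new bond, so C7-Br4 should change before S8-C7.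

What follows is electronic energy at B3LYP-D3(BJ)/ma-def2-SVP (with p functions on hydrogen) in a conductor-like polarizable continuum model of acetonitrile wherever nothing else is named, with each barrier counted from the complex of the two partners; the geometries were optimised in that medium too. By bond order is meant the Wiberg bond order in the IAO basis. The atoms to watch are S8, C7 and Br4. At 2% of the stretch of the path in which the bonds change the electronic energy at B3LYP-D3(BJ)/ma-def2-SVP (with p functions on hydrogen) in a conductor-like polarizable continuum model of acetonitrile is 5.4 kcal/mol above the complex of the two partners, with S8-C7 at 3.24 Å (bond order 0.02), C7-Br4 at 2.22 Å (0.81).

Where does the transition state lie? The transition state comes at 44% of the stretch of the path in which the bonds change. The blind forecast that the transition state would be late does not hold: judged by how far the bond changes have come, the transition state is central.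

How high is it? The calculation gives a 14.0 kcal/mol barrier in electronic energy above the complex of the two partners at B3LYP-D3(BJ)/ma-def2-SVP (with p functions on hydrogen) in a conductor-like polarizable continuum model of acetonitrile. Beside this stands a 20.0 kcal/mol barrier in electronic energy above the complex of the two partners at ωB97M-V/def2-TZVP//B3LYP-D3(BJ)/ma-def2-SVP (with p functions on hydrogen) in a conductor-like polarizable continuum model of acetonitrile. The blind forecast of 22.0 kcal/mol for the barrier in electronic energy above the complex of the two partners at B3LYP-D3(BJ)/ma-def2-SVP (with p functions on hydrogen) in a conductor-like polarizable continuum model of acetonitrile came out 8.0 kcal/mol too high.

As for the sequence along the path, the blind forecast that C7-Br4 would change before S8-C7 along the path has the numbers leaning in its favour: the bond orders put C7-Br4 ahead, though not by enough on every measure for a firm call. The forecast that the path would run in one stage holds: the path runs in one stage.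

Now S8, C7 and Br4 once more. At 49% of the stretch of the path in which the bonds change the electronic energy at B3LYP-D3(BJ)/ma-def2-SVP (with p functions on hydrogen) in a conductor-like polarizable continuum model of acetonitrile is 13.9 kcal/mol above the complex of the two partners, with S8-C7 at 2.69 Å (bond order 0.32), C7-Br4 at 2.77 Å (0.29). At 49% of that stretch the path is not yet at its end: the energy there lies 24.8 kcal/mol above the minimum at the product end of the path. The step has a -10.9 kcal/mol reaction energy in electronic energy between the minima at the two ends of the path at B3LYP-D3(BJ)/ma-def2-SVP (with p functions on hydrogen) in a conductor-like polarizable continuum model of acetonitrile.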